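Question: along which path does `OC(O)CNC(O)O` fall apart into `O=CO`, `OCO` and `C=N`, and how high is the barrier?

Begin with the groups on the reacting atoms in `O[CH:7]([OH:9])[NH:3][CH2:1][CH:6](O)O`. C7 carries two hydroxyl groups, one of them being O9 with its hydrogen H9, and it is bonded to the amine nitrogen N3. N3 is bonded on its other side to the methylene carbon C1. C1 is bonded to C6, and C6 carries two hydroxyl groups of its own. To reach the three products, C6-H9 forms, O9-H9 breaks, C7-N3 breaks and C6-C1 breaks. C7-O9 rises to a double bond, and C1-N3 rises to a double bond. The reacting atoms H9, O9, C7, N3, C1 and C6 form a ring of six atoms at the transition state.

What would one expect from the structures alone? The forecaster reasoned that moving a hydrogen from oxygen to a saturated carbon while sigma bonds of the chain are cut should be costly, and it reasoned that splitting one molecule into three should add to the cost. The forecaster thought that the departure of H9 would give O9 the push to become a carbonyl oxygen and expel N3, so it expected O9-H9 to change before C7-N3. The forecaster argued that a reaction so costly in energy should have a transition state resembling the products, so the transition state was expected to be late. The forecaster pictured a hydrogen transfer followed by the cleavage of the heavy-atom bonds, so the path was expected to run in two stages.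

Now the calculation. On conventions, what follows is electronic energy at B3LYP-D3(BJ)/def2-SVP in the gas phase wherever nothing else is named, with each barrier counted from the minimum at the reactant end of the path, and the bond orders are of Wiberg's kind, in the IAO basis.

Look at the start of the stretch, where the four bonds of the ring can be inspected one by one: at 1% of the stretch of the path in which the bonds change the electronic energy at B3LYP-D3(BJ)/def2-SVP in the gas phase is 20.7 kcal/mol above the minimum at the reactant end of the path, with C6-H9 at 1.91 Å (bond order 0.02), O9-H9 at 0.95 Å (0.81), C7-N3 at 1.46 Å (0.98), C6-C1 at 1.66 Å (0.91).

Where is the top of the path? In the calculation the transition state lies at 43% of the stretch of the path in which the bonds change. The climb to it is a 67.5 kcal/mol barrier in electronic energy above the minimum at the reactant end of the path at B3LYP-D3(BJ)/def2-SVP in the gas phase. A single-point energy on the same geometries gives a 70.9 kcal/mol barrier in electronic energy above the minimum at the reactant end of the path at ωB97M-V/def2-TZVP//B3LYP-D3(BJ)/def2-SVP in the gas phase. As for the height, the blind forecast of 46.0 kcal/mol for the barrier in electronic energy above the minimum at the reactant end of the path at B3LYP-D3(BJ)/def2-SVP in the gas phase lies 21.5 kcal/mol under the calculated value. The blind forecast that the transition state would be late does not hold: judged by how far the bond changes have come, the transition state is central.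

Next comes the hydrogen, which is held by two of the changing bonds. For this pair, along the path O9-H9 and C6-H9 change together. The two cleavages in the chain are the other pair to ask about: along the path C7-N3 lags behind C6-C1. On the sequence of O9-H9 and C7-N3, the blind forecast that O9-H9 would change before C7-N3 along the path has the numbers leaning in its favour: the bond orders beyond the top put O9-H9 ahead, though it does not lead by enough on every measure for a firm call.

Beyond the top, the bond to look at is C7-N3, next to the position of H9 between O9 and C6: at 74% of the stretch of the path in which the bonds change the electronic energy at B3LYP-D3(BJ)/def2-SVP in the gas phase is 44.6 kcal/mol above the minimum at the reactant end of the path, with C6-H9 at 1.09 Å (bond order 0.85), O9-H9 at 1.79 Å (0.06), C7-N3 at 1.83 Å (0.41), C6-C1 at 2.63 Å (0.02).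

There remains the shape of the path as a whole: the blind forecast that the path would run in two stages does not hold: the path runs in one stage.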